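The bonds to be made and broken are read by their labels from `C[C@@H:6]([O:7]O)[C@H:2](O)[C:1](N)=O>>C/[CH:6]=[CH:2]\O.N[C:1](=O)[O:7]O`: C1-O7 forms, C2-C1 and C6-O7 break, and C2-C6 rises to a double bond. In this step, as in every member of its class, a carbon-oxygen bond forms, a carbon-carbon bond breaks, a carbon-oxygen bond breaks and a carbon-carbon single bond becomes a double bond; the members are steps that start from one molecule, all from two public data sets and recomputed here. Of a structure only the changing bonds, and which of them have an atom in common, decide on membership; 10 non-hydrogen atoms is the largest member's size. The reactant `C[C@@H:6]([O:7]O)[C@H:2](O)[C:1](N)=O` is a single open-chain molecule. O7 is the oxygen of a hydroperoxy group bonded to C6, and C6 also bears a methyl group and a hydrogen. C2, bonded to C6, bears a hydroxyl group and a hydrogen. C1, bonded to C2, is the carbonyl carbon of a primary amide group, with an amino group on it. C2 and C6 are both stereocentres as drawn. O7 and C1 are not bonded in the reactant; C6 and C2 lie between them. At the saddle point the reacting atoms C1, C2, C6 and O7 form a ring of four atoms. The step gives two molecules. The enol `C/[CH:6]=[CH:2]\O` has its new double bond between C2 and C6, with the hydroxyl group on C2 and the methyl group on C6 cis as drawn. The other product, `N[C:1](=O)[O:7]O`, has the new bond between C1 and O7, and C1 now bears this peroxy oxygen besides its amino group and carbonyl oxygen. Counted from the minimum at the reactant end of the path: electronic energies, gas phase, geometries from B3LYP-D3(BJ)/def2-SVP throughout. Between B3LYP-D3(BJ)/def2-SVP and ωB97M-V/def2-TZVP this step's barrier moves by +2.2 kcal/mol: from 63.6 kcal/mol to 65.8 kcal/mol. Among the 343 steps of its class computed alike the median move is +3.6 kcal/mol; between +0.9 kcal/mol and +6.6 kcal/mol lie eight of ten: this step lies inside that span. For a next step computed alike expect the barrier at ωB97M-V/def2-TZVP within 3.0 kcal/mol of its barrier at B3LYP-D3(BJ)/def2-SVP plus the class's median: the sum lay that near in eight of ten or more of the steps counted. Left as it stands, this step's 63.6 kcal/mol at B3LYP-D3(BJ)/def2-SVP lies 2.2 kcal/mol from its barrier at ωB97M-V/def2-TZVP; the class's median added gives a sum of 67.2 kcal/mol, 1.4 kcal/mol away: within the allowance. This step is one of the 343 steps counted.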